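Two aryl groups are attached to the five-membered ring of `N#Cc1ccc(-[n:4]2[n:6][c:8](-c3ccccc3)[o:9][c:5]2=O)cc1`. N4 carries a benzene ring with a cyano group para to the point of attachment, and C8 carries a plain phenyl group. N6 stands between these two atoms and bears no substituent. C5 stands between N4 and O9 and carries an exocyclic oxygen as a carbonyl group, and O9 links C5 to C8. The ring therefore runs N4, N6, C8, O9, C5 and back to N4, with a nitrogen-nitrogen bond on one side and a carbonyl group on the other.

What does the step make of this ring? The reaction as drawn is `N#Cc1ccc(-[n:4]2[n:6][c:8](-c3ccccc3)[o:9][c:5]2=O)cc1>>N#Cc1ccc([N-:4][N+:6]#[C:8]c2ccccc2)cc1.O=[C:5]=[O:9]`. One molecule goes in and two come out. On the right stand carbon dioxide, built from C5, O9 and the carbonyl oxygen, and an open chain of N4, N6 and C8 that keeps both aryl groups.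

Which bonds have to go? The unit of C5, O9 and the carbonyl oxygen is tied to the rest of the ring at two places. Two bonds break in this step, C8-O9 and N4-C5. The nitrogen-nitrogen bond stays in place, and so the chain remains in one piece.

What becomes of the bonds that remain? C5-O9 is a single bond in the ring as drawn and rises to a double bond, which gives C5 two double bonds to oxygen. C8-N6 is drawn double in the ring and triple in the chain. N4 keeps its aryl group and bears a formal negative charge in the product, and N6 bears a formal positive charge, so the chain as drawn is neutral overall. The cyano group and the phenyl group stand unchanged on their rings.

How high is the saddle point between these two ends?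

Energies are electronic, at B3LYP-D3(BJ)/def2-SVP; the barrier is counted from the minimum at the reactant end of the path; each number in a solvent rests on single points at the gas-phase geometries and is set against the gas phase; 0.5 kcal/mol or less counts as about the same. The calculation finds a barrier of 52.5 kcal/mol in the gas phase for this opening of the ring.

Acetonitrile lowers the barrier by 2.8 kcal/mol in the conductor-like model and lowers it by 2.4 kcal/mol in SMD. Toluene lowers the barrier by 1.4 kcal/mol in the conductor-like model and lowers it by 1.1 kcal/mol in SMD. Of the two solvents in the conductor-like model, acetonitrile gives the lower barrier, by 1.4 kcal/mol.

The charges are IAO charges. The labelled atoms are N4, N6, C8, O9 and C5, the ring atoms of the reactant as drawn: C8-O9 and N4-C5 break, C5-O9 rises to a double bond, and C8-N6 rises to a triple bond. Signs aside, the labelled atoms bear about as much charge at the transition state as at the reactant end of the path. Take 100 steps computed alike whose labelled atoms bear about as much charge, signs aside, at the transition state: acetonitrile in the conductor-like model lowers the barrier in 46 of them, leaves it about the same in 36 and raises it in 18; this step is among the 46 with the lower barrier; in SMD acetonitrile lowers this step's barrier.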